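I start with the drawing: `C/[CH:1]=[N+:9](/C)[O-:2].CCC(=O)/[CH:8]=[CH:6]/C>>CCC(=O)[C@H:8]1[C@H:1](C)[N:9](C)[O:2][C@@H:6]1C`. C1 holds a methyl group and a double bond to N9. N9 holds a methyl group and O2, with a formal plus charge on N9 and a formal minus charge on O2. On the other partner, C8 holds the propanoyl group and C6 holds a methyl group, and the two share a double bond.

I commit to the bonds. C1-C8 forms. O2-C6 forms. C1-N9 and C8-C6 each drop to a single bond. The product is `CCC(=O)[C@@H:8]1[C@@H:6](C)[O:2][N:9](C)[C@H:1]1C`, a ring of five atoms: C1, C8, C6, O2 and N9.

The step drawn here, read from left to right, is a 1,3-dipolar cycloaddition of a nitrone to an alkene.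

Now, how high is the climb? I have only the forecaster's reasoning to go on. The forecaster judged the ketone group to be a help to the addition. It thought the methyl groups on the reacting carbons would give part of that help back. How far down should the step go? The forecaster expected two sigma bonds to replace two pi bonds. Loss of conjugation between alkene and ketone should cost something. The forecaster concluded that the step should run downhill in electronic energy.

Time to fix my zero. The setting, unless another is named: electronic energy, ωB97M-V/def2-TZVP//B3LYP-D3(BJ)/def2-SVP, the gas phase, with a barrier measured from the separated molecules.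

I begin with the bare saddle point. The calculation gives a barrier of 7.6 kcal/mol in electronic energy above the separated molecules at ωB97M-V/def2-TZVP//B3LYP-D3(BJ)/def2-SVP in the gas phase.

The blind forecast of 19.5 kcal/mol for the barrier in electronic energy above the separated molecules at ωB97M-V/def2-TZVP//B3LYP-D3(BJ)/def2-SVP in the gas phase came out 11.9 kcal/mol too high.

I move on to zero-point energy, and the computed climb is a barrier of 9.7 kcal/mol in electronic energy with zero-point energy above the separated molecules at ωB97M-V/def2-TZVP//B3LYP-D3(BJ)/def2-SVP in the gas phase.

Enthalpy is my next stop, with a barrier of 8.8 kcal/mol in enthalpy above the separated molecules at ωB97M-V/def2-TZVP//B3LYP-D3(BJ)/def2-SVP in the gas phase.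

Free energy comes now, and I get a barrier of 23.4 kcal/mol in free energy (harmonic, 1 atm) above the separated molecules at ωB97M-V/def2-TZVP//B3LYP-D3(BJ)/def2-SVP in the gas phase.

Grimme's treatment of low modes gives each vibration an entropy between that of a harmonic oscillator and that of a free rotor, closer to the rotor the softer the vibration, while zero-point energy and enthalpy stay harmonic.

With that treatment I reach a barrier of 23.9 kcal/mol in free energy (low modes after Grimme, 1 atm) above the separated molecules at ωB97M-V/def2-TZVP//B3LYP-D3(BJ)/def2-SVP in the gas phase.

My last move on the climb is the standard state. The harmonic version comes to a barrier of 21.5 kcal/mol in free energy (harmonic, 1 M) above the separated molecules at ωB97M-V/def2-TZVP//B3LYP-D3(BJ)/def2-SVP in the gas phase. The Grimme version comes to a barrier of 22.0 kcal/mol in free energy (low modes after Grimme, 1 M) above the separated molecules at ωB97M-V/def2-TZVP//B3LYP-D3(BJ)/def2-SVP in the gas phase.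

That leaves the far end of the step.

The path shows a -22.8 kcal/mol reaction energy in electronic energy between the minima at the two ends of the path at ωB97M-V/def2-TZVP//B3LYP-D3(BJ)/def2-SVP in the gas phase.

The same path shows a -15.8 kcal/mol reaction energy in electronic energy between the minima at the two ends of the path at B3LYP-D3(BJ)/def2-SVP in the gas phase.

The two sides show a -31.0 kcal/mol reaction energy in electronic energy between the separate, relaxed molecules of the two sides at ωB97M-V/def2-TZVP//B3LYP-D3(BJ)/def2-SVP in the gas phase.

The blind forecast of -30.0 kcal/mol for the reaction energy in electronic energy between the separate, relaxed molecules of the two sides at ωB97M-V/def2-TZVP//B3LYP-D3(BJ)/def2-SVP in the gas phase came out 1.0 kcal/mol too high, which counts as a hit.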